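Let's start with what you can read off the drawing: `CO[C:7](=[CH2:2])/[CH:8]=[CH:1]/CCC/[CH:4]=[CH:9]/C>>CO[C:7]1=[CH:8][C@H:1]2CCC[C@@H:4]2[C@@H:9](C)[CH2:2]1`. What sits on the reacting atoms? C7 carries a methoxy group and stands between C2, a methylene end, and C8. C1 carries a chain of three methylene groups that ends at C4, and C9 carries a methyl group. So C2, C7, C8 and C1 make up a diene, and C4 and C9 hold a separate double bond in the same molecule.

Which bonds form? C2-C9 and C1-C4 form. C7-C8 rises to a double bond, and C2-C7, C8-C1 and C9-C4 each drop to a single bond. The product carries a six-membered ring fused to a five-membered ring, and the methoxy group stands on the double bond of the six-membered ring. As drawn, from left to right, this step is an intramolecular Diels-Alder reaction.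

Where do the geometries come from? The saddle point and the minima on both sides were optimised at B3LYP-D3(BJ)/def2-SVP. At the saddle point, the ring fusion is trans. Every other level in this case is a single point on those geometries. That leaves you two questions. How far does the barrier shift from level to level? And how high is it at each level?

One convention comes before any energy: unless the sentence names something else, read every energy as electronic energy at B3LYP-D3(BJ)/def2-SVP in the gas phase and every barrier as measured from the reactant at its lowest located minimum.

Take the shifts now. Begin with the level that keeps the basis set and takes another functional. In electronic energy in the gas phase, the change from B3LYP-D3(BJ)/def2-SVP to ωB97X-D/def2-SVP//B3LYP-D3(BJ)/def2-SVP raises the barrier, counted from the reactant at its lowest located minimum, by 3.5 kcal/mol. What about the level that takes another basis set as well? In electronic energy in the gas phase, the change from B3LYP-D3(BJ)/def2-SVP to ωB97X-D/6-311+G(d,p)//B3LYP-D3(BJ)/def2-SVP raises the barrier, counted from the reactant at its lowest located minimum, by 5.3 kcal/mol.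

Now for the barriers themselves, in the same order. The calculation gives a barrier of 28.2 kcal/mol in electronic energy above the reactant at its lowest located minimum at B3LYP-D3(BJ)/def2-SVP in the gas phase. Next comes a barrier of 31.7 kcal/mol in electronic energy above the reactant at its lowest located minimum at ωB97X-D/def2-SVP//B3LYP-D3(BJ)/def2-SVP in the gas phase. The third entry is a barrier of 33.5 kcal/mol in electronic energy above the reactant at its lowest located minimum at ωB97X-D/6-311+G(d,p)//B3LYP-D3(BJ)/def2-SVP in the gas phase.

And what about the far end of the step, the product? You start again from the geometry's own level, with a -31.6 kcal/mol reaction energy in electronic energy between the reactant and the product, each at its lowest located minimum at B3LYP-D3(BJ)/def2-SVP in the gas phase. Next stands a -40.0 kcal/mol reaction energy in electronic energy between the reactant and the product, each at its lowest located minimum at ωB97X-D/def2-SVP//B3LYP-D3(BJ)/def2-SVP in the gas phase. The third entry is a -35.7 kcal/mol reaction energy in electronic energy between the reactant and the product, each at its lowest located minimum at ωB97X-D/6-311+G(d,p)//B3LYP-D3(BJ)/def2-SVP in the gas phase.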